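A methyl group and a chlorine stand on the two ends of the ring double bond in `C[C:3]1=[C:6](Cl)[CH2:5][O:9][C:4](=O)[CH2:8]1>>C[C:3]([C:6](Cl)=[CH2:5])=[CH2:8].O=[C:4]=[O:9]`: the methyl group on C3, the chlorine on C6. The step drawn here, read from left to right, is a retro-hetero-Diels-Alder loss of carbon dioxide from a 3,6-dihydro-2-pyranone to a diene.

Next to those two carbons stand the two methylene groups of the ring: C8 is bonded to C3, and C5 is bonded to C6. Each of these methylene carbons carries two hydrogens and two ring neighbours. The other neighbour of C8 is the carbonyl carbon C4, and the other neighbour of C5 is the ring oxygen O9. C4 and O9 make up the ester group: C4 carries a doubly bonded oxygen outside the ring and is joined to O9 by a single bond. Walk round the ring from C3 and its six atoms come in the order C3, C6, C5, O9, C4, C8, and C8 is bonded back to C3.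

Two bonds break in this step, and both are ring bonds: C8-C4 and C5-O9. No bond forms between atoms that were apart; every other change is a change of order between atoms already joined. Cutting the ring in two places gives two molecules. One holds C4, O9 and the outer oxygen: this is carbon dioxide, `O=[C:4]=[O:9]`, and in it O9-C4 rises to a double bond. The other holds the four carbons C8, C3, C6 and C5 with their groups: this is the diene `[CH2:8]=[C:3](C)[C:6](=[CH2:5])Cl`. In the diene, C8-C3 rises to a double bond, C6-C5 rises to a double bond, and C3-C6 drops to a single bond. The methyl group stays on C3 and the chlorine stays on C6, which makes these two the inner carbons of the diene, while C8 and C5 are its two methylene ends. No bond to the methyl group or to the chlorine breaks, and no hydrogen moves.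

What remains is how far the two breaking bonds have come at the saddle point, and where that places this step among its like.

How far a bond has come means the share that it has made of its change in Wiberg bond order between the path's two ends; energies are electronic, at B3LYP-D3(BJ)/def2-SVP, in the gas phase, counted from the minimum at the reactant end of the path. 41.3 kcal/mol is the barrier, +0.9 kcal/mol the reaction energy. The saddle point has C8-C4 at 1.76 Å (bond order 0.62) and C5-O9 at 2.17 Å (bond order 0.29). The 409 steps of its class, computed alike, have a median of 53% for how far the two breaking bonds have come at the saddle point, and eight of ten lie between 50% and 56%; here it is 53% on the mean: this step lies inside that span. These steps split at their median reaction energy, -0.4 kcal/mol: the half with the lower reaction energies has its saddle points at a median of 53%, the other half at 54%: within a point of each other: in this class the two halves do not part; this step is of the half with the higher reaction energies. Beside two other classes computed alike, from the most downhill on, each with its median reaction energy and the median of how far the bonds have come at its saddle points: 205 steps of the kind a 1,3-dipolar cycloaddition of a nitrile sulfide to an alkyne: -75.4 kcal/mol, 18%; 45 steps of the kind a 1,3-dipolar cycloaddition of an azimine to an alkene: -26.9 kcal/mol, 39%; this step's own class, 409 steps: -0.4 kcal/mol, 53%. Over the steps of this step's class the bond in C8-C4's place is the further along at the saddle point in 0 of every 100, the one in C5-O9's place in 100; in 0 the two are level or no call can be made; in this step C5-O9 is the further along. On a next step of this step's class allow for 3 points to either side of the class's median: eight of ten or more of its steps lie within that.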